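`C[C@@:4]1(c2c(F)c(F)c(F)c(F)c2F)[CH:9]=[CH:7][O:5]1`

Which bonds have to be made and broken among O5, C4, C7 and C9? Read the reaction as drawn: `C[C@@:4]1(c2c(F)c(F)c(F)c(F)c2F)[CH:9]=[CH:7][O:5]1>>C/[C:4](c1c(F)c(F)c(F)c(F)c1F)=[CH:9]/[CH:7]=[O:5]`. The step drawn here, read from left to right, is a four-electron ring opening of a 2H-oxete.

On the left you have a single molecule built on a four-membered ring, with one oxygen atom and one carbon-carbon double bond in that ring. On the right you have a single molecule again, an open chain ending in an aldehyde, and C7 is the aldehyde carbon. What is gone? O5-C4 breaks, and with it the ring is lost. What is new? You will find no pair of atoms bonded on the right that was unbonded on the left, so the new features are two double bonds. C9-C4 rises to a double bond. O5-C7 rises to a double bond, the carbonyl of the aldehyde. And C7-C9, the double bond of the ring, drops to a single bond. Now, what sits at these atoms? C4 carries a methyl group and a pentafluorophenyl ring. On the left that makes C4 a stereocentre, and the drawing gives it one definite configuration. On the right C4 is an alkene carbon, and the drawing puts the methyl group trans to C7 across C9-C4. C7 and C9 carry one hydrogen each. And O5? It is the ring oxygen on the left, with two bonds to carbon, and the carbonyl oxygen on the right.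

The class is one in which one molecule becomes another; a single level serves throughout, B3LYP-D3(BJ)/def2-SVP in the gas phase, for geometries and harmonic frequencies too; each reaction energy is the difference between the reactant and the product, each at its lowest located minimum: what the product side has, less what the reactant side has; 298.15 K, every species an ideal gas at 1 atm. The electronic reaction energy of this step, -29.2 kcal/mol, becomes -30.5 kcal/mol in free energy: the correction amounts to -1.3 kcal/mol. The entropy term alone comes to -1.4 kcal/mol: as many molecules leave as entered, and what changes is mostly vibration; beside the entropy term stands +0.1 kcal/mol of zero-point energy and thermal enthalpy. Whatever the class, over 14,077 computed steps in which one molecule becomes another, the largest with 26 non-hydrogen atoms, the corrections centre on a median of 0.0 kcal/mol, with four in five between -1.7 kcal/mol and +2.8 kcal/mol; for a step whose class is not counted, that gives: the electronic reaction energy as it stands, margin 2.8 kcal/mol. The 319 steps counted for this class have their median correction at -1.3 kcal/mol, and four in five of the corrections lie between -2.0 kcal/mol and -0.7 kcal/mol; this step lies inside that range. On a further step of the class the estimate of the reaction energy in free energy is its electronic reaction energy less 1.3 kcal/mol, give or take 0.7 kcal/mol, as far as that range reaches from the median; the margins told here describe the correction's spread, not the reaction energy's accuracy. On this step the coarser rule adds nothing: -29.2 kcal/mol against -30.5 kcal/mol computed, 1.3 kcal/mol apart, inside the coarser rule's margin of 2.8 kcal/mol. The class's rule on this step: -29.2 kcal/mol less 1.3 kcal/mol gives -30.5 kcal/mol, which is the computed value to the tenth; of the two the class's rule lands nearer.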